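Read from the drawn structures, the diene `[CH2:4]=[CH:9][C:2](=[CH2:8])CC` carries an ethyl group on C2, one of its two inner carbons; the other inner carbon, C9, bears only hydrogen, and the two ends, C4 and C8, are both methylene carbons. Its partner `O=C1[CH:6]=[CH:7]C(=O)O1` is a five-membered cyclic anhydride in which each of the alkene carbons C6 and C7 stands next to a carbonyl group. In the labelled reaction `CC[C:2]([CH:9]=[CH2:4])=[CH2:8].O=C1OC(=O)[CH:7]=[CH:6]1>>CC[C:2]1=[CH:9][CH2:4][C@@H:6]2C(=O)OC(=O)[C@@H:7]2[CH2:8]1` two new bonds close a carbocycle: C4-C6 forms and C8-C7 forms. Within the diene, C4-C9 drops to a single bond and C2-C8 drops to a single bond, while C9-C2 rises to a double bond. In the anhydride, C6-C7 drops to a single bond. The reacting atoms form a ring of six atoms at the transition state, which is of the endo kind, and the product `CCC1=CC[C@@H]2C(=O)OC(=O)[C@@H]2C1` keeps the anhydride ring fused to the new cyclohexene.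

The structures say which bonds change; they are silent on the height of the saddle point. How high is the barrier, and how firmly does that number stand when the same geometries are evaluated by other methods?

A convention is needed before any value is quoted: barriers are counted from the separated molecules; unless something else is named they are given in electronic energy, in the gas phase, at ωB97M-V/def2-TZVP//B3LYP-D3(BJ)/def2-SVP. On that footing the calculation finds an 11.1 kcal/mol barrier in electronic energy above the separated molecules at ωB97M-V/def2-TZVP//B3LYP-D3(BJ)/def2-SVP in the gas phase. This is one of several values available for the same stationary points: with the saddle point and the minima on both sides kept as optimised at B3LYP-D3(BJ)/def2-SVP, the barrier in electronic energy above the separated molecules in the gas phase comes to 3.8 kcal/mol at B3LYP-D3(BJ)/def2-SVP, 14.4 kcal/mol at B3LYP/6-31G(d), 8.2 kcal/mol at M06-2X/6-311+G(d,p), 8.2 kcal/mol at ωB97X-D/def2-SVP and 11.1 kcal/mol at ωB97M-V/def2-TZVP.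

Each alternative can also be referred to the method that supplied the geometry. For the variant of that functional used with a different basis, set against B3LYP-D3(BJ)/def2-SVP, B3LYP/6-31G(d)//B3LYP-D3(BJ)/def2-SVP raises the barrier, counted from the separated molecules, by 10.6 kcal/mol, both in electronic energy in the gas phase (this shift includes the effect of dropping the dispersion correction). For the first of the two remaining functionals, set against B3LYP-D3(BJ)/def2-SVP, M06-2X/6-311+G(d,p)//B3LYP-D3(BJ)/def2-SVP raises the barrier, counted from the separated molecules, by 4.3 kcal/mol, both in electronic energy in the gas phase. For the second, set against B3LYP-D3(BJ)/def2-SVP, ωB97X-D/def2-SVP//B3LYP-D3(BJ)/def2-SVP raises the barrier, counted from the separated molecules, by 4.4 kcal/mol, both in electronic energy in the gas phase.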